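`[CH:8]#[N+:1][O-:2].COC(=O)[C:7]1=[CH:9]CCC1=O`

Student: When someone quotes the barrier of this cycloaddition, which number do they mean?

Tutor: Let us begin with the ring of five atoms in which the bonds change: C8, N1 and O2 from one molecule, C9 and C7 from the other. The three-atom partner is `[CH:8]#[N+:1][O-:2]`, with a formal positive charge on N1 and a formal negative charge on O2. The two-atom partner is `COC(=O)[C:7]1=[CH:9]CCC1=O`, a cyclopentenone whose ring double bond joins C7 and C9. C7 carries the methyl ester group and sits next to the ring ketone, while C9 carries a hydrogen. The whole step is `[CH:8]#[N+:1][O-:2].COC(=O)[C:7]1=[CH:9]CCC1=O>>COC(=O)[C@@:7]12C(=O)CC[C@@H:9]1[O:2][N:1]=[CH:8]2`.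

Read the drawn structures side by side. C8-C7 forms and O2-C9 forms, which closes a new ring onto the carbocycle, giving `COC(=O)[C@:7]12[CH:8]=[N:1][O:2][C@H:9]1CCC2=O`. Inside that ring C8-N1 drops to a double bond and C7-C9 drops to a single bond. At the saddle point a carbonyl group conjugated with the reacting C7-C9 double bond is s-cis to that bond.

So there is one saddle point, with its geometry fixed. What is open is how high it lies, and what that height is counted in. From which zero is it taken? In which kind of energy? With which method on those same geometries? In which medium? Every quoted number answers all four at once, and a convention must come before any value: unless something else is named, an energy here is an electronic energy at ωB97M-V/def2-TZVP on geometries from B3LYP-D3(BJ)/def2-SVP in the gas phase, and a barrier is counted from the separated molecules.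

With that settled, the methods can be set side by side, and your one saddle point carries five values: keeping the structures of the saddle point and of the minima on both sides as B3LYP-D3(BJ)/def2-SVP gave them, the barrier in electronic energy above the separated molecules in the gas phase is 7.4 kcal/mol at B3LYP-D3(BJ)/def2-SVP, 13.3 kcal/mol at B3LYP/6-31G(d), 9.9 kcal/mol at PBE0-D3(BJ)/def2-TZVP, 14.3 kcal/mol at ωB97X-D/def2-TZVP and 11.3 kcal/mol at ωB97M-V/def2-TZVP.

Now take the method that supplied the geometries as the reference and ask what each change of method does. For the small-basis variant, in electronic energy in the gas phase, the change from B3LYP-D3(BJ)/def2-SVP to B3LYP/6-31G(d)//B3LYP-D3(BJ)/def2-SVP raises the barrier, counted from the separated molecules, by 5.9 kcal/mol (this shift includes the effect of dropping the dispersion correction). For the second functional, in electronic energy in the gas phase, the change from B3LYP-D3(BJ)/def2-SVP to PBE0-D3(BJ)/def2-TZVP//B3LYP-D3(BJ)/def2-SVP raises the barrier, counted from the separated molecules, by 2.4 kcal/mol. For the third, in electronic energy in the gas phase, the change from B3LYP-D3(BJ)/def2-SVP to ωB97X-D/def2-TZVP//B3LYP-D3(BJ)/def2-SVP raises the barrier, counted from the separated molecules, by 6.9 kcal/mol.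

The medium is the remaining choice, and here the method stays that of the geometries. What does a continuum around the molecules do to the climb? Start with toluene: going from the gas phase to a conductor-like polarizable continuum model of toluene at B3LYP-D3(BJ)/def2-SVP, in electronic energy, raises the barrier, counted from the separated molecules, by 1.5 kcal/mol. With the other model of the same solvent, going from the gas phase to the SMD (solvation model based on density) continuum model of toluene at B3LYP-D3(BJ)/def2-SVP, in electronic energy, raises the barrier, counted from the separated molecules, by 1.8 kcal/mol. Turning to acetonitrile, going from the gas phase to a conductor-like polarizable continuum model of acetonitrile at B3LYP-D3(BJ)/def2-SVP, in electronic energy, raises the barrier, counted from the separated molecules, by 3.0 kcal/mol. Finally, going from the gas phase to the SMD (solvation model based on density) continuum model of acetonitrile at B3LYP-D3(BJ)/def2-SVP, in electronic energy, raises the barrier, counted from the separated molecules, by 2.4 kcal/mol.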